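What does it take to close a five-membered ring from two open-chain molecules? Look at the reaction as drawn: `FC(F)(F)[C:1]#[N+:4][O-:5].COC[C:9]#[N:7]>>COC[c:9]1[o:5][n:4][c:1](C(F)(F)F)[n:7]1`. The step drawn here, read from left to right, is a 1,3-dipolar cycloaddition of a nitrile oxide to a nitrile. Partner A is `[O-:5][N+:4]#[C:1]C(F)(F)F`, which bears C1, N4 and O5, and partner B is `COC[C:9]#[N:7]`, which bears N7 and C9.

Start with what you can read off the drawing. Two bonds must form, C1-N7 and O5-C9. The new ring has five atoms: C9, O5, N4, C1 and N7. You see a trifluoromethyl group on C1 and a methoxymethyl group on C9. N4 bears a formal plus charge and O5 a formal minus charge. C1-N4 and N7-C9 are drawn as triple bonds in the partners. Do the two new bonds form at the same pace, and what does each partner pay to get there? For the answers, keep in mind that bond orders are Wiberg bond orders in the IAO basis and charges are IAO charges, at B3LYP-D3(BJ)/def2-SVP.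

Go to the transition state. How long are the new bonds there? The optimised structure has 1.98 Å for C1-N7 and 2.37 Å for O5-C9 at the transition state. And their bond orders? The bond order of O5-C9 at the transition state, 0.18, is smaller than that of C1-N7, 0.34. How far has each one come? C1-N7 stands at 27% of its change in bond order at the transition state, and O5-C9 stands at 15% of its change in bond order. Do they move in lockstep? The two forming bonds have made 21% of their change in bond order on average, with a synchronicity of 0.71 at the transition state. Which one trails along the path? Along the path O5-C9 lags behind C1-N7. What about the bonds the partners bring with them? In the same structure you find N4-O5 with a bond order of 1.40 at the transition state, C1-N4 with a bond order of 2.09 and N7-C9 with a bond order of 2.63. Is there an intermediate on the way, and where does the saddle point lie? Along the path the bonds change in one stage, and this is an early transition state. Which partner gives electrons? Partner B has given up 0.06 e of charge at the transition state, and partner A has taken up 0.06 e of charge at the transition state.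

Now, how high is the climb? The level is ωB97M-V/def2-TZVP//B3LYP-D3(BJ)/def2-SVP in the gas phase and the energies are given in electronic energy, unless something else is named; a barrier is counted from the complex of the two partners. The calculation finds a barrier in electronic energy above the complex of the two partners at ωB97M-V/def2-TZVP//B3LYP-D3(BJ)/def2-SVP in the gas phase that comes to 17.2 kcal/mol. What does it cost to bend each partner into shape? The electronic distortion energy of partner B at B3LYP-D3(BJ)/def2-SVP in the gas phase, 1.5 kcal/mol, is smaller than that of partner A, 20.9 kcal/mol. Set against the attraction between the two, the 20.9 kcal/mol of electronic energy to distort partner A, the 1.5 kcal/mol of electronic energy to distort partner B and the electronic interaction energy of -13.5 kcal/mol between them add up to the barrier of 8.9 kcal/mol in electronic energy above the separated molecules at B3LYP-D3(BJ)/def2-SVP in the gas phase. And where does the step end? The path closes with a reaction energy in electronic energy between the minima at the two ends of the path at ωB97M-V/def2-TZVP//B3LYP-D3(BJ)/def2-SVP in the gas phase that comes to -57.8 kcal/mol.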